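What can be vouched for before any number is on the table? Only the drawing: `CCC[C:9]#[N+:7][S-:2].C/[CH:8]=[CH:3]\C=O>>CCC[C:9]1=[N:7][S:2][C@@H:3](C=O)[C@H:8]1C`. In the left-hand molecule, C9 carries a propyl chain and is joined by a triple bond to N7, which bears the formal positive charge. N7 is joined in turn to S2, the terminal atom, which bears the formal negative charge. In the other molecule, C8 and C3 are joined by a double bond; C8 carries a methyl group and C3 carries a formyl group. On the right, the propyl chain still stands on C9, the methyl group on C8 and the formyl group on C3.

As drawn, from left to right, this step is a 1,3-dipolar cycloaddition of a nitrile sulfide to an alkene.

The changes themselves can also be read off the drawing. C9-C8 forms, and S2-C3 forms. C8-C3 drops to a single bond. C9-N7 is drawn triple on the left and double on the right. The product as drawn holds a five-membered ring.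

A drawing is silent on everything else, and a sceptic has to ask. How high is the climb? Where on the path does the transition state lie? Does the path stop at an intermediate? Do the two new bonds change together, or one after the other?

Any energy needs its terms stated. What follows is electronic energy at B3LYP-D3(BJ)/def2-SVP in the gas phase wherever nothing else is named, with each barrier counted from the complex of the two partners. Talk of bonds needs the same care, and by bond order is meant the Wiberg bond order in the IAO basis, by charge the IAO charge.

How high, then? The calculation finds a barrier in electronic energy above the complex of the two partners at B3LYP-D3(BJ)/def2-SVP in the gas phase that comes to 11.8 kcal/mol. Beside it stands a barrier in electronic energy above the complex of the two partners at ωB97M-V/def2-TZVP//B3LYP-D3(BJ)/def2-SVP in the gas phase that comes to 15.3 kcal/mol.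

Height and position are separate questions, so where does the saddle point lie? The transition state comes at 33% of the stretch of the path in which the bonds change. Judged by how far the bond changes have come, the transition state is early.

And the intermediate? The path runs in one stage.

That still leaves the atoms themselves to inspect. What are the two distances, and what bond orders go with them, once the saddle point has been passed? 49% into the stretch of the path in which the bonds change, the electronic energy at B3LYP-D3(BJ)/def2-SVP in the gas phase stands at 8.1 kcal/mol above the complex of the two partners; C9-C8 is 1.92 Å long (bond order 0.61), S2-C3 is 2.66 Å long (0.39).

Now the question of sequence. Each new bond has its own mark on the stretch, the place where its change stands at the middle. C9-C8 is half changed at 43% of the stretch of the path in which the bonds change. S2-C3 is half changed at 56% of that stretch.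

Next, read C9-C8 and S2-C3 once more, this time close to the limit of the stretch. 98% into the stretch of the path in which the bonds change, the electronic energy at B3LYP-D3(BJ)/def2-SVP in the gas phase stands at 21.3 kcal/mol below the complex of the two partners; C9-C8 is 1.54 Å long (bond order 0.96), S2-C3 is 2.06 Å long (0.83).

The point at 98% of that stretch is not the path's end: its energy stands 8.4 kcal/mol above the minimum at the product end of the path. The step comes out with a -29.7 kcal/mol reaction energy in electronic energy between the minima at the two ends of the path at B3LYP-D3(BJ)/def2-SVP in the gas phase. This step's reaction energy is better taken from ωB97M-V/def2-TZVP, which on the same geometries gives -39.6 kcal/mol.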